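`CO[C:2]1=[C:3](C=O)[CH2:4][N:9]=[N:8][CH2:1]1`

What can be read off the drawing, and no more than that? The ring holds six atoms: C1, C2, C3, C4, N9 and N8. A methoxy group sits on C2 and a formyl group on C3, and these two carbons share the ring's carbon-carbon double bond. C1 and C4 are methylene carbons, C1 next to C2 and C4 next to C3. Each of them carries one nitrogen of the nitrogen-nitrogen double bond, N8 on C1 and N9 on C4. Neither group is attached to C1 or C4; each stands one bond away from a carbon that carries nitrogen. The reaction as drawn is `CO[C:2]1=[C:3](C=O)[CH2:4][N:9]=[N:8][CH2:1]1>>CO[C:2]([C:3](C=O)=[CH2:4])=[CH2:1].[N:9]#[N:8]`.

The step drawn here, read from left to right, is a retro-Diels-Alder loss of dinitrogen from a 3,6-dihydropyridazine to a diene.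

The two sides of the arrow say what must change. C4-N9 breaks and C1-N8 breaks, and no new bond joins atoms that stood apart. N8-N9 goes from the drawn double bond to the triple bond of dinitrogen. C4-C3 rises to a double bond, C2-C1 rises to a double bond, and C3-C2 drops to a single bond. The product side still carries both groups, methoxy on C2 and formyl on C3, with methylene ends at C1 and C4.

That list is a bookkeeping of bonds, and the drawing leaves the real questions open. How high is the barrier? Where along the path does the transition state lie? Do C4-N9 and C1-N8 change together or one after the other? And what separates the two ends of the path in energy?

Each answer needs its terms fixed. What follows is electronic energy at B3LYP-D3(BJ)/def2-SVP in the gas phase wherever nothing else is named, with each barrier counted from the minimum at the reactant end of the path. By bond order is meant the Wiberg bond order in the IAO basis, by charge the IAO charge.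

The atoms to watch are the two methylene carbons and their nitrogens. 3% into the stretch of the path in which the bonds change, the electronic energy at B3LYP-D3(BJ)/def2-SVP in the gas phase stands at 3.0 kcal/mol above the minimum at the reactant end of the path; C4-N9 is 1.52 Å long (bond order 0.92), C1-N8 is 1.63 Å long (0.85).

Next comes the top of the path: where is it, and how high? The transition state lies at 31% of the stretch of the path in which the bonds change. The step has a barrier in electronic energy above the minimum at the reactant end of the path at B3LYP-D3(BJ)/def2-SVP in the gas phase that comes to 9.5 kcal/mol, and beside it stands a barrier in electronic energy above the minimum at the reactant end of the path at ωB97M-V/def2-TZVP//B3LYP-D3(BJ)/def2-SVP in the gas phase that comes to 13.1 kcal/mol.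

A position along the path is one thing, and the state of the bonds at the saddle point is another. So how far have the bond changes come there? Judged by how far the bond changes have come, the transition state is early.

Does anything interrupt the path, a second barrier or a stopping point between the two ends? The path runs in one stage.

The question of the two carbon-nitrogen bonds remains, and each bond needs its own number. C4-N9 reaches half of its change at 44% of the stretch of the path in which the bonds change, and C1-N8 reaches half of its change at 32% of that stretch.

Past the saddle point, what is there to check? The remaining bond order in the two breaking bonds, their lengths, and where the energy now stands against the reactant minimum. 75% into the stretch of the path in which the bonds change, the electronic energy at B3LYP-D3(BJ)/def2-SVP in the gas phase stands at 10.0 kcal/mol below the minimum at the reactant end of the path; C4-N9 is 2.20 Å long (bond order 0.14), C1-N8 is 2.40 Å long (0.10). At 75% of that stretch the path is not yet at its end: the energy there lies 20.4 kcal/mol above the minimum at the product end of the path. The step has a -30.4 kcal/mol reaction energy in electronic energy between the minima at the two ends of the path at B3LYP-D3(BJ)/def2-SVP in the gas phase. On the same geometries the more reliable ωB97M-V/def2-TZVP gives this step a reaction energy of -36.7 kcal/mol.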